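In `Cl/[CH:3]=[CH:4]/[CH:6]=[CH2:5].C/[CH:7]=[CH:9]/C=O>>C[C@@H:7]1[CH2:5][CH:6]=[CH:4][C@H:3](Cl)[C@H:9]1C=O` the chlorine sits on C3, at one end of the four-carbon chain, and C5 at the other end is a bare methylene. In the second molecule the methyl group sits on C7 and the formyl group on C9, the two carbons of its double bond. C5-C7 forms and C3-C9 forms, so the chlorine-bearing carbon joins the formyl-bearing carbon. C6-C4 rises to a double bond. C5-C6 drops to a single bond, C4-C3 drops to a single bond and C7-C9 drops to a single bond. The product is a six-membered ring with chlorine, formyl and methyl on three neighbouring carbons.

As drawn, from left to right, this step is a Diels-Alder reaction.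

What could the structures alone lead one to anticipate? The forecaster reasoned that the aldehyde group would make the double bond of its molecule electron-poor. It thought the methyl group on C7 would hinder bond formation at that carbon and weaken the acceptor a little. The barrier should therefore stand somewhat above that of the unsubstituted parent. Turning two pi bonds into two sigma bonds should release a great deal of energy. The forecaster expected the three neighbouring substituents to give some of that gain back.

How high is the barrier? Unless the sentence names something else, read every energy as electronic energy at ωB97M-V/def2-TZVP on geometries from B3LYP-D3(BJ)/def2-SVP in the gas phase and every barrier as measured from the separated molecules. The calculation places the saddle point at a barrier that comes to 19.0 kcal/mol in electronic energy above the separated molecules at ωB97M-V/def2-TZVP//B3LYP-D3(BJ)/def2-SVP in the gas phase. The blind forecast of 22.0 kcal/mol for the barrier in electronic energy above the separated molecules at ωB97M-V/def2-TZVP//B3LYP-D3(BJ)/def2-SVP in the gas phase proved 3.0 kcal/mol too high.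

What happens to that figure from one kind of energy to the next? The zero-point correction gives a barrier that comes to 21.2 kcal/mol in electronic energy with zero-point energy above the separated molecules at ωB97M-V/def2-TZVP//B3LYP-D3(BJ)/def2-SVP in the gas phase. The step to enthalpy gives a barrier that comes to 20.1 kcal/mol in enthalpy above the separated molecules at ωB97M-V/def2-TZVP//B3LYP-D3(BJ)/def2-SVP in the gas phase. Free energy brings a barrier that comes to 34.5 kcal/mol in free energy (harmonic, 1 atm) above the separated molecules at ωB97M-V/def2-TZVP//B3LYP-D3(BJ)/def2-SVP in the gas phase. The low-mode treatment brings a barrier that comes to 34.9 kcal/mol in free energy (low modes after Grimme, 1 atm) above the separated molecules at ωB97M-V/def2-TZVP//B3LYP-D3(BJ)/def2-SVP in the gas phase.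

A standard state of a free energy for molecules in a solvent is the reference concentration, unit molarity, to which every species is referred. That state gives a barrier that comes to 32.6 kcal/mol in free energy (harmonic, 1 M) above the separated molecules at ωB97M-V/def2-TZVP//B3LYP-D3(BJ)/def2-SVP in the gas phase. With the low-mode treatment it gives a barrier that comes to 33.0 kcal/mol in free energy (low modes after Grimme, 1 M) above the separated molecules at ωB97M-V/def2-TZVP//B3LYP-D3(BJ)/def2-SVP in the gas phase.

Where does the count start? The two molecules can also meet first and rest as a pair, and that pair offers a second zero. Counting from it gives a barrier that comes to 19.9 kcal/mol in electronic energy above the complex of the two partners at ωB97M-V/def2-TZVP//B3LYP-D3(BJ)/def2-SVP in the gas phase. The same zero with the low-mode treatment gives a barrier that comes to 23.6 kcal/mol in free energy (low modes after Grimme, 1 atm) above the complex of the two partners at ωB97M-V/def2-TZVP//B3LYP-D3(BJ)/def2-SVP in the gas phase.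

How far apart do the two zeros lie? Counted from the complex of the two partners the barrier in electronic energy at B3LYP-D3(BJ)/def2-SVP in the gas phase is 3.0 kcal/mol higher than counted from the separated molecules. One caution: in a basis of this size each partner borrows the other's basis functions once the two are close, which lowers the complex and the transition state by a few kcal/mol against the separated molecules (basis-set superposition).

Where does the step lead?

The step shows a -41.7 kcal/mol reaction energy in electronic energy between the separate, relaxed molecules of the two sides at ωB97M-V/def2-TZVP//B3LYP-D3(BJ)/def2-SVP in the gas phase. The blind forecast of -33.0 kcal/mol for the reaction energy in electronic energy between the separate, relaxed molecules of the two sides at ωB97M-V/def2-TZVP//B3LYP-D3(BJ)/def2-SVP in the gas phase proved 8.7 kcal/mol too high. The path shows a -36.2 kcal/mol reaction energy in electronic energy between the minima at the two ends of the path at ωB97M-V/def2-TZVP//B3LYP-D3(BJ)/def2-SVP in the gas phase. The same path has a -32.2 kcal/mol reaction energy in electronic energy between the minima at the two ends of the path at B3LYP-D3(BJ)/def2-SVP in the gas phase.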